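`C[C:1](C)=[O+:6][O-:7]`

A: Start with what the drawing shows. C1 carries two methyl groups and a double bond to O6. O6 bears a positive formal charge and is joined to O7, which bears a negative formal charge and has no other partner.

B: So three atoms stand in a chain, with C1 at one end and O7 at the other, and the methyl groups sit on C1 alone. Write the step out.

A: As drawn it is `C[C:1](C)=[O+:6][O-:7]>>C[C:1]1(C)[O:6][O:7]1`.

B: As drawn, from left to right, this step is a closure of a carbonyl oxide to a dioxirane.

A: On the right C1 still carries both methyl groups. It now has bonds to O6 and to O7, and the formal charges are gone.

B: The species on the right holds a three-membered ring.

A: Yes, and its atoms are the carbon and the two oxygens.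

B: Name the bonds that change.

A: C1-O7 forms. C1-O6 drops to a single bond. The bond between the two oxygens is drawn single on both sides, and the carbons of the methyl groups keep their bonds to C1.

B: Then C1-O7 is the bond to follow along the path. Fix the terms for me.

A: By bond order is meant the Wiberg bond order in the IAO basis, by charge the IAO charge. The level is B3LYP-D3(BJ)/def2-SVP in the gas phase and the energies are given in electronic energy, unless something else is named; a barrier is counted from the minimum at the reactant end of the path.

B: Where does C1-O7 stand on the climb, and at what energy?

A: At 4% of the stretch of the path in which the bonds change the electronic energy at B3LYP-D3(BJ)/def2-SVP in the gas phase is 23.6 kcal/mol above the minimum at the reactant end of the path, with C1-O7 at 2.02 Å (bond order 0.35).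

B: Where does the transition state lie?

A: The transition state comes at 6% of the stretch of the path in which the bonds change. Judged by how far the bond changes have come, the transition state is early. The path runs in one stage.

B: How high is the barrier?

A: The climb comes out as a barrier in electronic energy above the minimum at the reactant end of the path at B3LYP-D3(BJ)/def2-SVP in the gas phase that comes to 23.7 kcal/mol. Beside it stands a barrier in electronic energy above the minimum at the reactant end of the path at ωB97M-V/def2-TZVP//B3LYP-D3(BJ)/def2-SVP in the gas phase that comes to 21.1 kcal/mol.

B: Past the saddle point I want C1-O7 again. At what place on the stretch has that bond gone through the midpoint of its change?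

A: C1-O7 reaches half of its change at 40% of the stretch of the path in which the bonds change.

B: And C1-O7 toward the close of the stretch, with its energy?

A: At 95% of the stretch of the path in which the bonds change the electronic energy at B3LYP-D3(BJ)/def2-SVP in the gas phase is 5.8 kcal/mol below the minimum at the reactant end of the path, with C1-O7 at 1.49 Å (bond order 0.87). At 95% of that stretch the path is not yet at its end: the energy there lies 12.9 kcal/mol above the minimum at the product end of the path. The step has a reaction energy of -18.7 kcal/mol in electronic energy between the minima at the two ends of the path at B3LYP-D3(BJ)/def2-SVP in the gas phase.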